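`Br[c:9]1[cH:5][cH:8]o[cH:7]1.CC(=O)/[CH:3]=[CH:4]/Cl`

Look at the two structures with me and start where the forecaster started. The forecaster thought of a ring of four carbons and one oxygen meeting a carbon-carbon double bond that carries an acetyl group and a chlorine. The forecaster reasoned that the acetyl group would make C4 the end most open to attack. It reasoned that the bromine on C9 would leave the five-membered ring somewhat poorer in electrons. From this the forecaster expected C8-C4 to be the tighter of the two contacts at the saddle point, and it expected C7-C3 to stay the wider one. What about the height of the climb? The forecaster argued that the five-membered ring should be a reluctant partner, and that bringing two molecules into one should cost entropy on top. As for the position of the saddle point, it expected something midway along the path.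

Now the structures themselves. The whole change reads `Br[c:9]1[cH:5][cH:8]o[cH:7]1.CC(=O)/[CH:3]=[CH:4]/Cl>>CC(=O)[C@@H:3]1[C@@H:7]2O[C@@H:8]([CH:5]=[C:9]2Br)[C@H:4]1Cl`. To fix the names, partner A is `Br[c:9]1[cH:5][cH:8]o[cH:7]1`, which bears C5, C7, C8 and C9, and partner B is `CC(=O)/[CH:3]=[CH:4]/Cl`, which bears C3 and C4. Two bonds form: C8-C4 forms and C7-C3 forms, and with them a new six-membered carbon ring is drawn in the product, bridged by the oxygen. In the drawing C5-C9 rises to a double bond, while C4-C3, C5-C8 and C7-C9 drop to single bonds.

Where do the two new contacts stand at the saddle point? The optimised structure has a C8-C4 distance of 2.00 Å at the transition state. On that distance, the forecast of 2.14 Å for C8-C4 was 0.14 Å too long, which counts as a hit. The other contact comes out as a C7-C3 distance of 2.28 Å. The forecast of 2.38 Å for C7-C3 was 0.10 Å too long, which counts as a hit.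

How far has the bonding come? You need a convention here: charges are IAO charges and bond orders are Wiberg bond orders in the IAO basis, at B3LYP-D3(BJ)/def2-SVP. With that settled, C8-C4 has made 52% of its change in bond order at the transition state, and C7-C3 has made 36% of its change in bond order. In the calculation, on average the two forming bonds stand at 44% of their change in bond order. Turning to the place of the saddle point on the path, the blind forecast that the transition state would be central holds: this is a central transition state.

Does charge move between the two molecules? It does: partner A has given up 0.18 e of charge at the transition state.

Finally, how high is the climb? Another convention comes in at this point: energies are given in free energy (harmonic, 1 atm) at ωB97M-V/def2-TZVP//B3LYP-D3(BJ)/def2-SVP in the gas phase, unless something else is named, and a barrier is counted from the separated molecules. Bending the two molecules into shape has its price, and the 20.8 kcal/mol of electronic energy to distort partner A, the 15.9 kcal/mol of electronic energy to distort partner B and the electronic interaction energy of -21.1 kcal/mol between them add up to the barrier of 15.6 kcal/mol in electronic energy above the separated molecules at B3LYP-D3(BJ)/def2-SVP in the gas phase. The quantity you were asked about is a barrier of 33.5 kcal/mol in free energy (harmonic, 1 atm) above the separated molecules at ωB97M-V/def2-TZVP//B3LYP-D3(BJ)/def2-SVP in the gas phase. Set against this number, the blind forecast of 29.0 kcal/mol for the barrier in free energy (harmonic, 1 atm) above the separated molecules at ωB97M-V/def2-TZVP//B3LYP-D3(BJ)/def2-SVP in the gas phase was 4.5 kcal/mol too low.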